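Bonds to track in `O=[C:3]=[CH:8]c1cccs1.COC(=O)OC[CH:5]=[O:6]>>COC(=O)OC[C@@H:5]1[C@H:8](c2cccs2)[C:3](=O)[O:6]1`: C8-C5, C3-O6, C8-C3 and C5-O6. Two bonds form, C8-C5 and C3-O6. C8-C3 drops to a single bond, and C5-O6 drops to a single bond. The step drawn here, read from left to right, is a [2+2] cycloaddition of a ketene with a carbonyl compound to a beta-lactone.

Partner by partner, for when I come back to this. The ketene is `O=[C:3]=[CH:8]c1cccs1`. C3 is the central carbon of the cumulated unit: it carries the terminal oxygen, which has no label and stays on C3 through the whole step as a carbonyl oxygen. C8 is the other carbon of that unit, and it carries one hydrogen and a thiophene ring, attached through the ring carbon next to sulfur. That thiophene ring has five ring atoms, one of them sulfur.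

The carbonyl partner is `COC(=O)OC[CH:5]=[O:6]`, an aldehyde. C5 is the aldehyde carbon and O6 its oxygen. C5 carries one hydrogen and a methylene group, and that methylene carbon is bonded to an oxygen of a methyl carbonate group. O6 is bonded to C5 alone.

The product is `COC(=O)OC[C@@H:5]1[C@H:8](c2cccs2)[C:3](=O)[O:6]1`. Its central ring has four atoms, three carbons and one oxygen. Walking round it: C3 is bonded to C8, C8 to C5, C5 to O6, and O6 back to C3. C3 keeps its unlabelled oxygen as the ring carbonyl, so C3 and O6 make up the ester link of the lactone. The thiophene ring stays on C8 and the methylene with its carbonate stays on C5, so the two substituents end up on neighbouring ring carbons. C5 and C8 are both drawn as stereocentres, each with its configuration specified.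

Neighbours in the product, atom by atom. C3 has C8, O6 and the carbonyl oxygen. C8 has C3, C5, one hydrogen and a thiophene carbon. C5 has C8, O6, one hydrogen and the methylene carbon. O6 has C3 and C5.

How far a bond has come means the share that it has made of its change in Wiberg bond order between the path's two ends; energies are electronic, at B3LYP-D3(BJ)/def2-SVP, in the gas phase, counted from the complex of the two partners. The barrier comes to 22.7 kcal/mol, the reaction energy to -24.8 kcal/mol. The saddle point has C8-C5 at 2.38 Å (bond order 0.24) and C3-O6 at 1.77 Å (bond order 0.45). 34%: so far, on the mean, the two forming bonds have come at the saddle point; over 342 steps of the class, computed alike, the median is 34%, and the middle eight tenths run from 29% to 41%: this step lies inside that span. Of these steps the half with a reaction energy of -30.7 kcal/mol or under has its saddle points at a median of 32%, the other half at 36%: 4 points apart, the more downhill half the less far along, but step by step the tie is weak (a correlation of +0.33 between reaction energy and progress; under +0.50): in this class the two halves do not part clearly; this step is of the less downhill half. From class to class: of the 87 classes computed alike, the third whose median reaction energies are the most downhill (-107.9 kcal/mol to -31.5 kcal/mol) has its classes' saddle points at a median of 27%, the middle third 39%, the third at the uphill end (-9.5 kcal/mol to +39.7 kcal/mol) 51%; this step's class, at -30.7 kcal/mol, is of the middle third; for related steps textbooks know this direction, the more downhill the earlier the saddle point, as the Hammond postulate. A next step of this step's class has 7 points to allow for around the class's median: eight of ten or more of its steps keep within that.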